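In `c12c(ccc(c1)-c1c(Cl)c(OC)cc(OC)c1Cl)nc(nc2)Nc1c(N(C(=O)C=C)C[CH:8]=[CH2:9])[c:3]c(CC)cc1C>>C=CC(=O)N1c2[c:3]([C@H:8]([CH2:9])C1)c(CC)cc(c2Nc1nc2c(cn1)cc(cc2)-c1c(c(OC)cc(c1Cl)OC)Cl)C`, C3 is the radical carbon of a benzene ring. One neighbour on that ring carries an ethyl group. The other carries a nitrogen, and that nitrogen bears an acryloyl group and an allyl group, whose methylene joins it to C8. C8 and C9 are the two alkene carbons of the allyl group, with C9 at its terminus.

Which bonds change? C8-C3 forms, and C9-C8 turns into a single bond. In the product the unpaired electron stands on C9.

This is a five-membered ring closure by an aryl radical on an allyl group.

What should one look for from the structures alone? The forecaster reasoned that an aryl radical should be very reactive. It expected the new bond to be much stronger than the pi bond lost, so the step should be strongly exothermic and the transition state early. Freezing the rotations about the nitrogen-methylene and methylene-vinyl bonds should add a cost in free energy. The forecaster argued that an early transition state should leave the forming C8-C3 bond long, above a normal single bond. The short tether should draw those atoms somewhat closer than an intermolecular addition would.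

What does the transition state look like? The computed structure shows C8-C3 measuring 2.28 Å in the transition state. The forecast of 2.28 Å for C8-C3 proved right to the printed digit. The finished ring has C8-C3 measuring 1.53 Å at the path's end.

And the alkene bond? Across the three structures the calculation finds C9-C8 of length 1.33 Å at the path's reactant end, C9-C8 at 1.35 Å in the transition structure and C9-C8 at 1.48 Å at the product end.

How high does the barrier lie? Barriers count from the starting minimum, in gas-phase free energy (298 K and 1 atm, Grimme's treatment of low modes). Both energies and geometries stem from a neural network potential, OrbMol v2. The calculation puts this ring closure at a barrier of 4.0 kcal/mol. The blind guess of 7.0 kcal/mol for the barrier was 3.0 kcal/mol too high. The path was traced from a single starting conformer.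

Where does the step finish? The two structures differ by a reaction energy of -29.8 kcal/mol, from start to end of the path. The potential was built to copy ωB97M-V with def2-TZVPD.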